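Notes for later: one saddle point, three levels. The step as drawn: `C/[N:6]=[N+:7](\C)[N-:2]C.COC(=O)[CH:1]=[CH2:4]>>COC(=O)[C@@H:1]1[N:2](C)[N:7](C)[N:6](C)[CH2:4]1`. Each of the three nitrogens N6, N7 and N2 carries a methyl group, N7 has the formal plus charge and N2 the formal minus charge. On the alkene, C1 bears the methoxycarbonyl group and C4 is the methylene end. Two bonds have to form: N6-C4 and N2-C1. N6-N7 drops to a single bond, and C4-C1 drops to a single bond as well. In the drawn product, C1, N2, N7, N6 and C4 make up a five-membered ring.

The step drawn here, read from left to right, is a 1,3-dipolar cycloaddition of an azimine to an alkene.

The saddle point here is endo, with the ester carbonyl group s-cis to the reacting C4-C1 double bond, and its reacting atoms form a ring of five atoms. The saddle point and the minima on both sides were optimised at B3LYP-D3(BJ)/def2-SVP. B3LYP/6-31G(d) and M06-2X/def2-TZVP enter as single points on those geometries. What is open: how high is the barrier at the geometry's own level? What do the other two levels give on the same structures? And by how much does each of them differ from the geometry's own level?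

The level is B3LYP-D3(BJ)/def2-SVP in the gas phase and the energies are given in electronic energy, unless something else is named; a barrier is counted from the separated molecules. The starting figure for this step is a barrier of 5.9 kcal/mol in electronic energy above the separated molecules at B3LYP-D3(BJ)/def2-SVP in the gas phase. Next in line stands a barrier of 15.4 kcal/mol in electronic energy above the separated molecules at B3LYP/6-31G(d)//B3LYP-D3(BJ)/def2-SVP in the gas phase. The third level brings a barrier of 11.0 kcal/mol in electronic energy above the separated molecules at M06-2X/def2-TZVP//B3LYP-D3(BJ)/def2-SVP in the gas phase.

Now the step as a whole, the separated azimine and alkene set against the ring. The calculation arrives at a -31.5 kcal/mol reaction energy in electronic energy between the separate, relaxed molecules of the two sides at B3LYP-D3(BJ)/def2-SVP in the gas phase. Next in line stands a -22.2 kcal/mol reaction energy in electronic energy between the separate, relaxed molecules of the two sides at B3LYP/6-31G(d)//B3LYP-D3(BJ)/def2-SVP in the gas phase. The third level brings a -32.8 kcal/mol reaction energy in electronic energy between the separate, relaxed molecules of the two sides at M06-2X/def2-TZVP//B3LYP-D3(BJ)/def2-SVP in the gas phase.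

Back to the barrier, for the shifts, in the same order of levels. Set against B3LYP-D3(BJ)/def2-SVP, B3LYP/6-31G(d)//B3LYP-D3(BJ)/def2-SVP raises the barrier, counted from the separated molecules, by 9.5 kcal/mol, both in electronic energy in the gas phase. For the remaining level, set against B3LYP-D3(BJ)/def2-SVP, M06-2X/def2-TZVP//B3LYP-D3(BJ)/def2-SVP raises the barrier, counted from the separated molecules, by 5.1 kcal/mol, both in electronic energy in the gas phase.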